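`N#[C:9][CH2:7]/[C:8](O)=[N:3]/N`

Notes to self on the cyano shift pair. The bonds in play: N3-C9 forms and C7-C9 breaks, in the same step. The cyano carbon C9 leaves the methylene carbon C7 and lands on the imine nitrogen N3. C8 sits between C7 and N3, and the reacting atoms C7, C8, N3 and C9 form a ring of four atoms at the transition state. In the drawn structures C7-C8 rises to a double bond and C8-N3 drops to a single bond. N3 keeps its amino group throughout.

The hydroxy member goes as `N#[C:9][CH2:7]/[C:8](O)=[N:3]/N>>N#[C:9][N:3](N)[C:8](O)=[CH2:7]`, starting from `N#CC/C(O)=N/N`. The amino member goes as `N#[C:9][CH2:7]/[C:8](N)=[N:3]/N>>N#[C:9][N:3](N)[C:8](N)=[CH2:7]`, starting from `N#[C:9][CH2:7]/[C:8](N)=[N:3]/N`. The one change is the group on C8: a hydroxy group in one case, an amino group in the other. C8 itself makes no new bond and gives none up. It is the neighbour of both C7 and N3, the two atoms between which C9 travels, and it is part of both bonds that change their order.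

Questions to carry along: What does the group on C8 do to the barrier? How long are N3-C9 and C7-C9 at the saddle point in each member, and how far has each come? Where does the step end in energy?

Convention for everything below: the level is ωB97M-V/def2-TZVP//B3LYP-D3(BJ)/def2-SVP in the gas phase and the energies are given in electronic energy, unless something else is named; a barrier is counted from the minimum at the reactant end of the path. For the barrier, the calculation finds that going from the amino member to the hydroxy member raises the barrier in electronic energy above the minimum at the reactant end of the path at ωB97M-V/def2-TZVP//B3LYP-D3(BJ)/def2-SVP in the gas phase by 9.3 kcal/mol, from 60.1 kcal/mol to 69.4 kcal/mol.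

Now the transition states, bond by bond. A note on terms: bond orders are Wiberg bond orders in the IAO basis, at B3LYP-D3(BJ)/def2-SVP. N3 is directly attached to C8, and the bond to ask about is N3-C9; then comes C7-C9, on the other side of C8. In the optimised structures, the two members are about the same in the N3-C9 distance, the C7-C9 distance, the share of its change in bond order that N3-C9 has made and the share of its change in bond order that C7-C9 has made, all at the transition state. As for the place of the saddle point on the path, the transition state is late in both members.

Next, where the step ends. The products are `[CH2:7]=[C:8](O)[N:3](N)[C:9]#N` and `[CH2:7]=[C:8](N)[N:3](N)[C:9]#N`, each with C9 on N3 and a terminal methylene at C7. For the end points, the reaction energy in electronic energy between the minima at the two ends of the path at ωB97M-V/def2-TZVP//B3LYP-D3(BJ)/def2-SVP in the gas phase for the hydroxy member, 22.8 kcal/mol, is higher than that for the amino member, 20.5 kcal/mol.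

One more check for later use, the barriers at the level of the geometries themselves. The hydroxy member has a 65.5 kcal/mol barrier in electronic energy above the minimum at the reactant end of the path at B3LYP-D3(BJ)/def2-SVP in the gas phase for the hydroxy member. The amino member has a 55.9 kcal/mol barrier in electronic energy above the minimum at the reactant end of the path at B3LYP-D3(BJ)/def2-SVP in the gas phase for the amino member.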